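Substituents first, straight off the drawing: `CO/[CH:2]=[CH:1]/CCC/[CH:6]=[C:3](\Cl)[CH:4]=[CH2:7]>>CO[C@@H:2]1[CH2:7][CH:4]=[C:3](Cl)[C@@H:6]2CCC[C@H:1]21`. C2 carries a methoxy group and is double-bonded to C1. C3 carries the chlorine and is double-bonded to C6, with C4 next to it; C4 is double-bonded to C7, a methylene end. C1 and C6 each bear one end of a chain of three methylene groups, and that chain ties the two reacting parts to each other.

As drawn, from left to right, this step is an intramolecular Diels-Alder reaction.

Two bonds form, C7-C2 and C6-C1. C7-C4, C3-C6 and C2-C1 each drop to a single bond, and C4-C3 rises to a double bond. In the product, the six-membered ring runs C1, C2, C7, C4, C3, C6, with the chlorine still on C3 and the methoxy group still on C2, and a five-membered ring shares the C6-C1 bond with it.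

Note to self on the geometries: the saddle point and the minima on both sides were optimised at B3LYP-D3(BJ)/def2-SVP. The ring fusion at that saddle point is trans. Every other level below is a single point on those geometries.

Two things are open. How high is the barrier for this step? And how far does that number differ from one level to the next, for this saddle point and for the reaction energy beside it?

What follows is electronic energy at B3LYP-D3(BJ)/def2-SVP in the gas phase, with each barrier counted from the reactant at its lowest located minimum, wherever nothing else is named. Starting at the geometry's own level, the calculation gives a 29.1 kcal/mol barrier above the reactant at its lowest located minimum, in electronic energy at B3LYP-D3(BJ)/def2-SVP in the gas phase. For the product end of the step, it has a reaction energy that comes to -28.5 kcal/mol between the reactant and the product, each at its lowest located minimum, in electronic energy at B3LYP-D3(BJ)/def2-SVP in the gas phase.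

Next comes B3LYP/def2-SVP, with the basis set unchanged. On those geometries, the step shows a 35.5 kcal/mol barrier above the reactant at its lowest located minimum, in electronic energy at B3LYP/def2-SVP//B3LYP-D3(BJ)/def2-SVP in the gas phase. Beside it stands a reaction energy that comes to -25.1 kcal/mol between the reactant and the product, each at its lowest located minimum, in electronic energy at B3LYP/def2-SVP//B3LYP-D3(BJ)/def2-SVP in the gas phase. Set against B3LYP-D3(BJ)/def2-SVP, B3LYP/def2-SVP//B3LYP-D3(BJ)/def2-SVP raises the barrier, counted from the reactant at its lowest located minimum, by 6.4 kcal/mol; both barriers are in electronic energy in the gas phase.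

Then the basis set: B3LYP-D3(BJ)/6-31G(d) keeps the functional of the geometry's level and swaps the basis set. On the same geometries, the step has a 28.6 kcal/mol barrier above the reactant at its lowest located minimum, in electronic energy at B3LYP-D3(BJ)/6-31G(d)//B3LYP-D3(BJ)/def2-SVP in the gas phase. The product end comes out as a reaction energy that comes to -29.9 kcal/mol between the reactant and the product, each at its lowest located minimum, in electronic energy at B3LYP-D3(BJ)/6-31G(d)//B3LYP-D3(BJ)/def2-SVP in the gas phase. Set against B3LYP-D3(BJ)/def2-SVP, B3LYP-D3(BJ)/6-31G(d)//B3LYP-D3(BJ)/def2-SVP moves the barrier, counted from the reactant at its lowest located minimum, by 0.5 kcal/mol: the two values count as about the same; both barriers are in electronic energy in the gas phase.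

Two levels remain, each with another functional and another basis set. Take ωB97M-V/def2-TZVP to begin with. On those geometries, the calculation arrives at a 33.6 kcal/mol barrier above the reactant at its lowest located minimum, in electronic energy at ωB97M-V/def2-TZVP//B3LYP-D3(BJ)/def2-SVP in the gas phase. With it goes a reaction energy that comes to -33.6 kcal/mol between the reactant and the product, each at its lowest located minimum, in electronic energy at ωB97M-V/def2-TZVP//B3LYP-D3(BJ)/def2-SVP in the gas phase. Set against B3LYP-D3(BJ)/def2-SVP, ωB97M-V/def2-TZVP//B3LYP-D3(BJ)/def2-SVP raises the barrier, counted from the reactant at its lowest located minimum, by 4.5 kcal/mol; both barriers are in electronic energy in the gas phase.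

The remaining one is ωB97X-D/6-311+G(d,p). On the same geometries, the step shows a 33.6 kcal/mol barrier above the reactant at its lowest located minimum, in electronic energy at ωB97X-D/6-311+G(d,p)//B3LYP-D3(BJ)/def2-SVP in the gas phase. The product end stands at a reaction energy that comes to -33.8 kcal/mol between the reactant and the product, each at its lowest located minimum, in electronic energy at ωB97X-D/6-311+G(d,p)//B3LYP-D3(BJ)/def2-SVP in the gas phase. Set against B3LYP-D3(BJ)/def2-SVP, ωB97X-D/6-311+G(d,p)//B3LYP-D3(BJ)/def2-SVP raises the barrier, counted from the reactant at its lowest located minimum, by 4.5 kcal/mol; both barriers are in electronic energy in the gas phase.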